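A: Take the step `n1n(cc(n1)C[OH:4])C[C@@H]1Oc2c(cc(C#N)cc2)C1.n1(cc[n+:2](c1)[C:6](=O)C)C.O=[C:9](C(C)C)[O-:8]>>C1[C@@H](Oc2c1cc(cc2)C#N)Cn1cc(C[O:4][C:6](C)=O)nn1.CC([C:9]([OH:8])=O)C.[n:2]1cn(cc1)C`. The forecaster judged the acetyl methylimidazolium to be a very strong acylating agent. It reasoned that the neutral leaving group and the highly electrophilic carbonyl carbon would favour a low intrinsic barrier.

B: What did it have to go on?

A: The forecaster had the drawings, the bonds that change, the method and the questions, but no number.

B: And what would it set against that low intrinsic barrier?

A: The forecaster pictured the reference minimum as a tightly bound ion pair held by electrostatics. It reasoned that reaching the transition state would require some reorganisation of this pair. It expected the isobutyrate to shift toward the hydroxyl group and O4 to line up for attack on C6. It thought that the partial loss of ion-pair stabilisation would set much of the barrier. It judged that cost to weigh more than the electrophilicity of C6.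

B: And the proton on O4?

A: The forecaster reasoned that the carboxylate would be a strong base in the gas phase. It reasoned that the alcohol would become far more acidic as O4 bonded to the cationic carbonyl carbon. It expected proton transfer to be well advanced at the transition state. It pictured H4 close to shared and somewhat nearer O8. It expected a clearly stretched O4-H4 bond and a short strong H4-O8 contact.

B: What kind of step and what kind of numbers stand against all that?

A: The drawing shows an acyl transfer from an acyl imidazolium ion to an alcohol, with a carboxylate taking the proton. The neural network potential OrbMol v2 supplied geometries and energies. The potential stands in for ωB97M-V with def2-TZVPD. Every electronic energy includes a correction from a small network trained on like steps at the potential's target DFT level. Numbers mean gas-phase electronic energy, counted from the reactant-side minimum; at the start of the path the molecules lie together as a single complex.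

B: How high is the barrier, then?

A: This step has a 9.4 kcal/mol barrier, and the blind forecast of 13.0 kcal/mol for the barrier proved 3.6 kcal/mol too high. A single conformer and arrangement of the partners was followed, and a lower one may exist.

B: And the energy of the whole step?

A: The computation yields a -13.7 kcal/mol reaction energy from one end of the path to the other, the products lying together as one complex.

B: Now the heavy atoms at the saddle point. What happens around C6?

A: Between reactant and products, O4-C6 forms and C6-N2 breaks. The bond to the ring shows a C6-N2 distance of 1.45 Å in the path's first minimum, against C6-N2 at 1.52 Å at the saddle point. For the bond to the alcohol oxygen the optimised structures show O4-C6 of length 1.89 Å at the saddle, against O4-C6 at 1.36 Å at the path's product end. The Wiberg bond orders were computed with GFN2-xTB. On that measure the transition state carries O4-C6 with a bond order of 0.35 in the transition structure and C6-N2 with a bond order of 0.81.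

B: And around the proton?

A: Around H4 the transition state carries O4-H4 with a bond order of 0.37 and H4-O8 with a bond order of 0.45. The carboxylate carbon has C9-O8 with a bond order of 1.35.

B: Which lengths go with H4?

A: The hydroxyl side has an O4-H4 distance of 0.99 Å at the path's reactant end, against O4-H4 at 1.22 Å at the transition state. The forecast of 1.25 Å for O4-H4 lay 0.03 Å too long. On the side of O8 the computation yields an H4-O8 length of 0.98 Å at the product end of the path, against H4-O8 at 1.19 Å at the saddle. The guess of 1.18 Å for H4-O8 turned out 0.01 Å too short. The electronic energies contain no zero-point energy, while a hydrogen moves in this step. At the end of this path the imidazole has left the carbon; a shallow tetrahedral adduct on the way is not ruled out at the reference level.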